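`C[C:2](=[O:9])[C@H:1](c1ccccn1)[SiH:5](C)C`

Note to self: start with what hangs on the reacting atoms. In the reactant, C1 carries a hydrogen, a pyridine ring, the dimethylsilyl group through Si5, and the carbonyl carbon C2. The pyridine ring is joined to C1 through the ring carbon next to the ring nitrogen. C1 is a stereocentre, drawn with a defined configuration. C2 carries a methyl group and O9, which is doubly bonded to it. Si5 carries two methyl groups and a hydrogen, and its fourth bond goes to C1.

Written out with the reacting atoms labelled, the step is `C[C:2](=[O:9])[C@H:1](c1ccccn1)[SiH:5](C)C>>C/[C:2]([O:9][SiH:5](C)C)=[CH:1]\c1ccccn1`.

As drawn, from left to right, this step is a 1,3-shift of a silyl group from carbon to oxygen.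

The reactant is a methyl ketone with the silicon on the carbon next to the carbonyl group. The reacting atoms make a chain: Si5 is bonded to C1, C1 to C2, and C2 to O9. Silicon starts at one end of this chain and finishes at the other. Reading the labels across the arrow, Si5-C1 breaks. Si5-O9 forms. Those are the only two bonds that appear or vanish, and both are at the same silicon atom. C1-C2 rises to a double bond. C2-O9 drops to a single bond.

Now the product, atom by atom. C1 keeps its hydrogen and its pyridine ring, and it is now an alkene carbon with three neighbours, so the stereocentre of the reactant is gone. C2 keeps its methyl group and now bears O9 through a single bond. The double bond is drawn with the methyl group on C2 and the pyridine ring on C1 on the same side. O9 ends with two single bonds, one to C2 and one to Si5. Si5 keeps its two methyl groups and its hydrogen, and has swapped a bond to carbon for a bond to oxygen. The pyridine ring is drawn unchanged from left to right, and its nitrogen carries no new bond. Reactant and product are isomers, since every atom on the left reappears on the right. Both structures are neutral molecules.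

Counted from the minimum at the reactant end of the path, the energies are electronic, at B3LYP-D3(BJ)/def2-SVP in the gas phase; how far a bond has come is measured by the share made of its change in Wiberg bond order from end to end of the path.

The barrier comes to 26.4 kcal/mol, the reaction energy to -10.3 kcal/mol.

The saddle point has Si5-O9 at 1.98 Å (bond order 0.42) and Si5-C1 at 2.27 Å (bond order 0.37).

There the two forming and breaking bonds have come 54% of their way on the mean; in its class, 136 steps computed alike, the median is 54% and eight of ten lie between 52% and 55%: this step lies at that median.

Of these steps the half with a reaction energy of -7.9 kcal/mol or under has its saddle points at a median of 53%, the other half at 54%: within a point of each other: in this class the two halves do not part; this step is of the more downhill half.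

Its class beside two others computed alike, in the order of their median reaction energies; each gives that median and the median of how far the bonds have come at the saddle points: an oxidation of a sulfide or thiophene at sulfur by a peracid, 78 steps: -41.9 kcal/mol, 26%; a 6 pi electrocyclic ring closure, 176 steps: -22.7 kcal/mol, 40%; this step's class, 136 steps: -7.9 kcal/mol, 54%.

A next step of this step's class has 2 points to allow for around the class's median: eight of ten or more of its steps keep within that. At the more reliable ωB97M-V/def2-TZVP the median reaction energy for the oxidation of a sulfide or thiophene at sulfur by a peracid would be about -52 kcal/mol in place of -41.9 kcal/mol.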